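The forecaster could see the structures and the list of bonds that change. It could see no number of the calculation. The reaction as drawn is `CC[C:8](CC#N)([CH2:6]C)[Se@:5](C)=[O:2]>>CC/[C:8](CC#N)=[CH:6]\C.C[Se:5][OH:2]`.

As drawn, from left to right, this step is a selenoxide syn elimination.

What do the structures themselves say? On the left, C8 carries Se5, an ethyl group, a cyanomethyl group and C6, and C6 bears H6. Se5 carries a methyl group and O2. H6-O2 forms while H6-C6 and C8-Se5 break. C6-C8 rises to a double bond and Se5-O2 drops to a single bond. The reacting atoms C8, Se5, O2, H6 and C6 form a ring of five atoms.

How high should the barrier be? The forecaster reasoned that O2 would act as a strong internal base and keep the proton transfer cheap. It reasoned that the cyclic arrangement was tight and already aligned. The forecaster expected a strongly downhill step with the release of a stable alkene. The forecaster inferred its figure for the barrier from these points.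

What should the transition state look like? The forecaster reasoned that such a downhill step would pass through an early transition state. It expected H6-C6 to be stretched and H6-O2 to be still long. It expected H6-O2 to be the longer of the two.

What does the climb cost? Unless something else is named, barriers are counted from the reactant at its lowest located minimum and given in electronic energy, in the gas phase, at ωB97M-V/def2-TZVP//B3LYP-D3(BJ)/def2-SVP. The calculation gives a 26.7 kcal/mol barrier at ωB97M-V/def2-TZVP//B3LYP-D3(BJ)/def2-SVP in the gas phase, in electronic energy, above the reactant at its lowest located minimum. The blind forecast of 19.0 kcal/mol for the barrier in electronic energy above the reactant at its lowest located minimum at ωB97M-V/def2-TZVP//B3LYP-D3(BJ)/def2-SVP in the gas phase came out 7.7 kcal/mol too low.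

Where does the moving hydrogen stand at the saddle point? The atom in question is H6, on its way from C6 to O2. The path starts with H6-C6 at 1.10 Å at the reactant end of the path, and the optimised saddle point has H6-C6 at 1.28 Å at the transition state. The forecast of 1.30 Å for H6-C6 came out 0.02 Å too long, which counts as a hit.

On the oxygen side the path ends with H6-O2 at 0.97 Å at the product end of the path, and the saddle point has H6-O2 at 1.34 Å at the transition state. The forecast of 1.34 Å for H6-O2 came out exactly right, which counts as a hit.

What happens meanwhile at selenium? The structure opens with C8-Se5 at 2.07 Å at the reactant end of the path and then comes to C8-Se5 at 2.58 Å at the transition state.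

For the electrons, charges are IAO charges and bond orders are Wiberg bond orders in the IAO basis, at B3LYP-D3(BJ)/def2-SVP. The two bonds to H6 show H6-C6 with a bond order of 0.53 at the transition state and H6-O2 with a bond order of 0.36. The bond to selenium shows C8-Se5 with a bond order of 0.39. Around the ring stand C6-C8 with a bond order of 1.28 and Se5-O2 with a bond order of 1.09.

How does charge move on the two heavy atoms of the selenium end? Selenium goes from a charge of 1.03 e on Se5 at the reactant end of the path to a charge of 0.67 e on Se5 at the transition state. Its oxygen goes from a charge of -0.87 e on O2 at the reactant end of the path to a charge of -0.72 e on O2 at the transition state.

How far along is the step as a whole at its saddle point? The path has a single stage. H6-O2 stands at 42% of its change in bond order at the transition state. H6-C6 stands at 45% of its change in bond order. C8-Se5 stands at 49% of its change in bond order. On average the three forming and breaking bonds stand at 45% of their change in bond order. The blind forecast that the transition state would be early does not hold: the saddle point is central.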